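A: The forecaster thought at once of a three-membered ring that opens while an alkyl group shifts. Here is the reactant, `CC[CH2:9][N:5]1[CH2:2][C@H:4]1C`, and here the product, `CC[CH2:9][C@H:4](C)[N:5]=[CH2:2]`.

B: Let me read the drawings myself. In the reactant N5, C2 and C4 make the ring, and the propyl chain hangs on N5 through C9. In the product the chain hangs on C4. What has to change?

A: Three bonds as drawn. C9-C4 forms. C2-C4 breaks. C9-N5 breaks. In addition N5-C2 rises to a double bond. The reacting atoms N5, C2, C4 and C9 form a ring of four at the saddle point.

B: And what did the forecaster make of the height of the barrier?

A: The forecaster reasoned that C9 would have to bridge N5 and C4 while the electrons of the ring bond went into the new pi bond. It reasoned that nothing in the molecule would stabilise the separated charge or radical character of such a bridge. The methyl group on C4 was thought to help only weakly, and the propyl chain was thought to offer no help at all. The forecaster concluded that the barrier should be high.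

B: What about the geometry?

A: The forecaster expected the ring bond between C2 and C4 to be strongly stretched, since it thought that this cleavage would release the energy stored in the ring. It expected the bond from C9 to N5 to be partly broken, with C9 pictured as swinging toward C4.

B: And the position of the transition state?

A: The forecaster argued that an energy-releasing step with heavy reorganisation of the atoms should have a central transition state.

B: Good. Before any number, whose calculation is this?

A: I will say it in full.

The data set of Grambow, Pattanaik and Green reports no path followed down from this saddle point; it checked that the motion of the imaginary mode fits the bonds that change. The saddle point and the energies at B97-D3/def2-mSVP are the set's: electronic energies in the gas phase, each side as the set optimised it. Ours, at B3LYP-D3(BJ)/def2-SVP on the set's geometries, are the bond orders (Wiberg, IAO basis), the IAO charges and any energy named at that level.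

B: Take the geometry at the saddle point.

A: The calculation gives lengths of 1.93 Å for C9-C4 and 1.54 Å for C2-C4 and 2.02 Å for C9-N5 at the transition state.

B: What do the two breaking bonds measure in the reactant?

A: The reactant has a C2-C4 distance of 1.49 Å in the reactant and a C9-N5 distance of 1.46 Å.

B: How do the bond orders see the two breaking bonds?

A: On these two: the bond order of C9-N5 at the transition state, 0.36, is smaller than that of C2-C4, 0.85. As shares of change, C9-N5 stands at 64% of its change in bond order at the transition state, and C2-C4 stands at 14% of its change in bond order.

B: And the forming bond?

A: For that one, C9-C4 stands at 52% of its change in bond order. Set against the ring bond, at the transition state, C2-C4 is less advanced than C9-C4.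

B: Does the nitrogen-carbon bond of the ring show anything?

A: The calculation finds a bond order of 1.17 for N5-C2 at the transition state. Over all, the three forming and breaking bonds have made 43% of their change in bond order on average, and the calculation assigns a synchronicity of 0.66 at the transition state.

B: Where does the charge sit?

A: The nitrogen carries a charge of -0.28 e on N5 in the reactant. At the saddle point the calculation gives a charge of -0.44 e on N5 at the transition state.

B: Now the energies.

A: The calculation gives a barrier of 90.7 kcal/mol above the reactant. For the step as a whole it gives a reaction energy that comes to -13.0 kcal/mol. The way back has a 103.7 kcal/mol reverse barrier above the product.

B: Is there a second value for the barrier?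

A: The other calculation yields a barrier of 98.4 kcal/mol above the reactant at B3LYP-D3(BJ)/def2-SVP//B97-D3/def2-mSVP.

B: Then item by item. The barrier?

A: On the barrier: the blind forecast of 62.0 kcal/mol for the barrier lies 28.7 kcal/mol under the calculated value.

B: The ring bond?

A: On its length: the blind forecast of 2.20 Å for C2-C4 at the transition state is 0.66 Å longer than the calculated value.

B: The bond to the migrating carbon?

A: On that length: the forecast of 2.00 Å for C9-N5 is 0.02 Å shorter than the calculated value and counts as a hit.

B: And the position?

A: On the position: the blind forecast that the transition state would be central holds: the saddle point is central.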